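Let me put you in the forecaster's chair. You are handed this step and nothing else: `CNC(=O)[C@@:2]12[C@@H](C(N)=O)C[C@@H:9]([N:3]=[N:7]1)[N:1]=[N:6]2>>CNC(=O)[C:2]1=[N:7][N:3]=[CH:9]C[C@@H]1C(N)=O.[N:1]#[N:6]`. You can see the structures, the level and the medium, and you are told which bonds change. What you lack is any number from the calculation.

As drawn, from left to right, this step is a retro-Diels-Alder loss of dinitrogen from the bridged adduct of an azine and an alkene or allene.

Look at the drawing with me. What does the cage hold? C2 and C9 are the two bridgehead carbons, and two azo bridges span them, one through N6 and N1, the other through N7 and N3. A third bridge runs from C2 through a methine carbon bearing a primary amide group, then through a methylene carbon, to C9. C2 also carries a secondary amide group, while C9 carries only a hydrogen. Which bonds go? Two bonds break, C2-N6 and N1-C9, and N6 and N1 leave as dinitrogen, with N6-N1 rising to a triple bond. The other azo bridge stays: C2-N7 rises to a double bond, C9-N3 rises to a double bond, and N3-N7 drops to a single bond. What remains is a six-membered ring.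

What would someone reason from here? The forecaster reasoned that forming a very stable molecule should make the step strongly exergonic. It concluded that the transition state should be early. The forecaster thought that the second azo bridge should ease the barrier by withdrawing density from the bridgehead carbons. It reasoned that the simultaneous loosening of two bonds should still demand a price. It also reasoned that losing some conjugation in the starting framework should add to that price, but that premise is mistaken: saturated carbons separate the azo and amide groups from one another, so there is no conjugation between them to lose. To the forecaster both bonds should be stretched only moderately at the saddle point. The forecaster expected the amide on C2 to help through conjugation, and it expected C2-N6 to be slightly longer than N1-C9.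

Now to the calculation. Here the level is ωB97X-D/def2-TZVP//B3LYP-D3(BJ)/def2-SVP in the gas phase, energies are told in free energy (low modes after Grimme, 1 atm) and a barrier is measured from the minimum at the reactant end of the path, save where something else is named. How does the whole step come out? The calculation places it at a reaction energy of -50.2 kcal/mol at ωB97X-D/def2-TZVP//B3LYP-D3(BJ)/def2-SVP in the gas phase, in free energy (low modes after Grimme, 1 atm), between the minima at the two ends of the path. How many stages does the path have? The path has a single stage. Its saddle point carries a single imaginary frequency of 487i cm-1. And how high is the pass? The barrier in free energy (low modes after Grimme, 1 atm) above the minimum at the reactant end of the path in the gas phase, always with the saddle point and the minima on both sides as optimised at B3LYP-D3(BJ)/def2-SVP, comes to 4.0 kcal/mol at B3LYP-D3(BJ)/def2-SVP, 6.2 kcal/mol at M06-2X/6-311+G(d,p), 6.7 kcal/mol at M06-2X/6-31G(d), 6.8 kcal/mol at PBE0-D3(BJ)/def2-SVP and 7.2 kcal/mol at ωB97X-D/def2-TZVP. The blind forecast of 25.0 kcal/mol for the barrier in free energy (low modes after Grimme, 1 atm) above the minimum at the reactant end of the path at ωB97X-D/def2-TZVP//B3LYP-D3(BJ)/def2-SVP in the gas phase proved 17.8 kcal/mol too high.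

Next come the distances. Take the leaving nitrogen at C2, where the optimised structures have C2-N6 measuring 1.50 Å at the reactant end of the path and then C2-N6 measuring 1.84 Å at the transition state. The forecast of 2.08 Å for C2-N6 proved 0.24 Å too long. Now look across the cage to C9, where you find N1-C9 measuring 1.49 Å at the reactant end of the path and then N1-C9 measuring 1.71 Å at the transition state. The forecast of 1.96 Å for N1-C9 proved 0.25 Å too long. Set beside each other, N1-C9 at the transition state, 1.71 Å, is shorter than C2-N6, 1.84 Å.

Lengths tell one side of it. What do the bond orders say? By bond order is meant the Wiberg bond order in the IAO basis, by charge the IAO charge, at B3LYP-D3(BJ)/def2-SVP. The two breaking bonds show C2-N6 with a bond order of 0.55 at the transition state and N1-C9 with a bond order of 0.65. Around the ring you find C2-N7 with a bond order of 1.24, C9-N3 with a bond order of 1.21 and N3-N7 with a bond order of 1.58. The leaving pair has N6-N1 with a bond order of 2.31. How far along the way to the products does that put each bond? C2-N6 has covered 41% of the way to its product bond order, and N1-C9 has covered 32% of the way to its product bond order. On average the two breaking bonds stand at 36% of their change in bond order. The calculation also assigns a synchronicity of 0.87 at the transition state. What of the motion over the pass itself? C2-N6 makes up 51% of the stretching of the two breaking bonds in the imaginary mode, and N1-C9 makes up 49% of the stretching of the two breaking bonds in the imaginary mode.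

That brings you to the place of the saddle point on the path: the blind forecast that the transition state would be early holds: the saddle point is early.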